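`COC[C:8](=[C:4]=[O:9])[C:3](C)=[O:1].C[C:2]#[CH:7]>>COC[c:8]1[c:4](=[O:9])[cH:7][c:2](C)[o:1][c:3]1C`

`CC(C)[C:8]([C:3](C)=[O:1])=[C:4]=[O:9].C[C:2]#[CH:7]>>CC(C)[c:8]1[c:3](C)[o:1][c:2](C)[cH:7][c:4]1=[O:9]`

The two reactions shown share their class: either one, taken from left to right as drawn, is a [4+2] cycloaddition of an alpha-oxoketene with an alkyne to a 4H-pyran-4-one.

The one change between the two: the group on C8 is methoxymethyl in the methoxymethyl member and isopropyl in the isopropyl member. Each left-hand side holds two molecules. One is the alpha-oxoketene, where C8 carries the ketene carbon C4 with its oxygen O9, the acetyl carbon C3 with its oxygen O1, and the varied group. The other is propyne, with its triple bond C2-C7; C2 carries the methyl group and C7 the terminal hydrogen. Each right-hand side holds a single molecule, a six-membered ring with one ring oxygen. Going round that ring: O1, C2, C7, C4, C8, C3, and back to O1. Two bonds form in both members, O1-C2 and C4-C7. No pair of atoms comes apart. What is gone is multiple bonding: O1-C3 drops to a single bond, C8-C4 drops to a single bond, and C2-C7 drops to a double bond. C3-C8 rises to a double bond. The varied group sits on C8 on both sides, so directly on an atom whose bonds change. It is next to C4, one end of a new bond, and two atoms away from O1, the end of the other.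

What is compared throughout is the reaction energy at B3LYP-D3(BJ)/def2-SVP in the gas phase; both reaction energies are defined alike: the difference between the separate, relaxed molecules of the two sides, with the left-hand side subtracted; a difference of 1.0 kcal/mol or less is too close to call; above that, the lower reaction energy is the more negative or less positive one; neither kind of energy has structures of its own: structures and harmonic frequencies are those of B3LYP-D3(BJ)/def2-SVP; the zero-point-corrected energy of a molecule is its electronic energy together with what its harmonic vibrations hold at absolute zero.

In electronic energy the reaction energy of the methoxymethyl member is -64.9 kcal/mol and that of the isopropyl member -63.4 kcal/mol: the methoxymethyl member is lower in reaction energy by 1.5 kcal/mol.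

In the zero-point-corrected energy the methoxymethyl member shows a reaction energy of -59.4 kcal/mol, the isopropyl member one of -57.7 kcal/mol: a difference of 1.7 kcal/mol, and the methoxymethyl member lies lower.

The isopropyl member's reaction energy less the methoxymethyl member's equals the energy of an exchange on paper, in which the isopropyl member's reaction runs forwards and the methoxymethyl member's backwards.

Between electronic energy and the zero-point-corrected energy the shifts in reaction energy are +5.5 kcal/mol for the methoxymethyl member, +5.7 kcal/mol for the isopropyl member; with its sign, the difference is +1.5 kcal/mol before and +1.7 kcal/mol after the change, 0.2 kcal/mol apart.

For 333 pairs from 229 reactions of the class, signs aside, the median is 5.6 kcal/mol for a reaction energy's shift and 0.1 kcal/mol for a difference's change, and 0.3 kcal/mol bounds the change in eight pairs out of ten; of 217 pairs with a lower member in electronic energy, that member is still the lower in the zero-point-corrected energy in 214, the other one in none, and the call is too close in 3; this pair was itself counted.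

If the pair is a new one of this class, take the difference as it stands in electronic energy and use that value in the zero-point-corrected energy: eight pairs out of ten stay within 0.3 kcal/mol; of the 217 ranked pairs the ranking survives in 214; for a single reaction energy the median shift is 5.6 kcal/mol, two times the difference's 0.1 kcal/mol or more; whether the harmonic treatment is right in itself, these counts do not say.

Carried over unchanged, this pair's difference would be off by 0.2 kcal/mol, within the 0.3 kcal/mol allowed; the methoxymethyl member stays the lower member, in electronic energy and in the zero-point-corrected energy.

How often such an estimate holds was counted on some computed cases of the class; for further cases it may hold less often.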